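How far does the barrier of this step depend on the kind of calculation behind it?

Look at which groups sit on the reacting atoms in the step as drawn: `C[C:3](C)=[C:1](N)[NH:5][CH:2]=O>>[H]/[N:5]=[C:1](\N)[C:3](C)(C)[CH:2]=O`. The steps of its class are taken from two public data sets and computed anew: those in which the same pattern of bonds between the same elements forms, breaks and changes in order.

In the reactant, C1 and C3 are joined by a double bond. C3 carries two methyl groups beside C1, and it has no hydrogen. C1 carries an amino group and N5. N5 carries one hydrogen and links C1 to C2, and C2 is the carbon of a formyl group, with its own hydrogen and a double bond to oxygen. The reactant is therefore an alkene with two nitrogens on one end and two methyl groups on the other, and one of those two nitrogens bears the formyl group.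

The group that moves is the formyl group. N5-C2 breaks and C3-C2 forms, so C2 passes from nitrogen to the carbon at the other end of the double bond. C1-C3 drops to a single bond, and N5-C1 rises to a double bond. The oxygen and the hydrogen on C2 travel with it, and the amino group stays on C1. At the saddle point the reacting atoms C1, C3, C2 and N5 form a ring of four atoms.

What is new in the product is a carbon-carbon bond: C3 now bears four carbons, two of them in methyl groups, and N5, still with its hydrogen, is an imine nitrogen on C1.

Geometries from B3LYP-D3(BJ)/def2-SVP; on them electronic energies in the gas phase, barriers from the minimum at the reactant end of the path. From B3LYP/def2-SVP to B3LYP-D3(BJ)/def2-SVP this step's barrier goes from 42.6 kcal/mol to 42.3 kcal/mol: by -0.3 kcal/mol. The 196 steps of its class computed alike show -0.1 kcal/mol in the median for that change, eight of ten between -1.3 kcal/mol and +0.7 kcal/mol: this step lies inside that span. The class's median move, -0.1 kcal/mol, is small: what counts on a next step of this class computed alike is the allowance: the barrier at B3LYP/def2-SVP with the median added came within 1.2 kcal/mol of the barrier at B3LYP-D3(BJ)/def2-SVP in eight of ten or more of these steps. On this step itself 42.6 kcal/mol with the median added gives 42.5 kcal/mol, 0.2 kcal/mol from the 42.3 kcal/mol at B3LYP-D3(BJ)/def2-SVP: within that allowance; without the median added the miss is 0.3 kcal/mol; this step is one of the 196 steps counted.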